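`C[C:5]1(C)[CH:4]=[CH:3][C:8](C(F)(F)F)=[CH:7][S:2]1>>C[C:5](C)=[CH:4]/[CH:3]=[C:8](/C(F)(F)F)[CH:7]=[S:2]`

`CC[C:8]1=[CH:7][S:2][C:5](C)(C)[CH:4]=[CH:3]1>>CC/[C:8]([CH:7]=[S:2])=[CH:3]/[CH:4]=[C:5](C)C`

Read from left to right, both reactions drawn here are of one class: each is a six-electron ring opening of a 2H-thiopyran, in which the bond from sulfur to the saturated ring carbon breaks, to an open-chain thiocarbonyl compound with a cis middle double bond.

What stays the same in both reactions is the six-membered ring with one sulfur in it, and the two methyl groups on its saturated carbon. In the trifluoromethyl member and in the ethyl member alike, the ring runs S2, C5, C4, C3, C8, C7 and back to S2. C5 is the carbon that carries the two methyl groups, and the ring holds two double bonds, C4-C3 and C8-C7. One bond breaks, S2-C5, and no new sigma bond forms. Along the chain, C5-C4 rises to a double bond, C4-C3 drops to a single bond, C3-C8 rises to a double bond, C8-C7 drops to a single bond, and S2-C7 rises to a double bond. The one change between the two reactions is the group on C8: a trifluoromethyl group in the trifluoromethyl member, an ethyl group in the ethyl member. C8 is no end of the breaking bond; it lies two bonds from S2 through C7 and three bonds from C5 through C3 and C4, and its own two ring bonds both change order. Each product is an open chain, with C5 and its two methyl groups at one end and the thiocarbonyl group C7 and S2 at the other, and C8 keeps its group right next to that thiocarbonyl carbon.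

Either member's barrier starts from the reactant at its lowest located minimum; the numbers compared are barriers at B3LYP-D3(BJ)/def2-SVP in the gas phase; no lower barrier is named where the two lie within 1.0 kcal/mol; the geometries come from B3LYP-D3(BJ)/def2-SVP for both kinds of energy, the harmonic frequencies from the same level; 298.15 K and 1 atm, ideal gas, are the conditions of the free energies.

In electronic energy one finds a barrier of 24.1 kcal/mol for the trifluoromethyl member and of 24.5 kcal/mol for the ethyl member: the two lie 0.4 kcal/mol apart, too close to call.

For the trifluoromethyl member the barrier in free energy is 21.5 kcal/mol, for the ethyl member it is 22.8 kcal/mol; the trifluoromethyl member's is the lower by 1.3 kcal/mol.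

The barriers move by -2.6 kcal/mol for the trifluoromethyl member and by -1.7 kcal/mol for the ethyl member between electronic energy and free energy; taken as the ethyl member's barrier less the trifluoromethyl member's, the gap is +0.4 kcal/mol in electronic energy and +1.3 kcal/mol in free energy, a move of 0.9 kcal/mol.

With 263 pairs of 242 reactions of this class counted, 1.6 kcal/mol is the median size of a barrier's move and 0.2 kcal/mol that of a gap's; eight of ten gaps move by 0.7 kcal/mol or less; of the 160 pairs whose gap is called in electronic energy, the order is kept in free energy by 150, turned round by none and too close to call for 10; the count holds this pair too.

With a further pair of the class in view, the gap in electronic energy carries over to free energy as it is, within 0.7 kcal/mol in eight cases of ten; a single barrier is another matter: its median move, 1.6 kcal/mol, is at least twice the gap's, 0.2 kcal/mol; the 0.7 kcal/mol comes from the spread of the gaps' moves and holds nothing of the error of the harmonic treatment.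

The gap of this pair moves by 0.9 kcal/mol, which lies beyond the 0.7 kcal/mol of eight in ten; in electronic energy the two are too close to call; in free energy the trifluoromethyl member has the lower barrier.

How often such an estimate holds was counted on some computed cases of the class; for further cases it may hold less often.

On the same geometries the more reliable ωB97M-V/def2-TZVP gives electronic barriers of 32.3 kcal/mol for the trifluoromethyl member and 32.9 kcal/mol for the ethyl member.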